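Start with what the drawing tells you, before any calculation: `C/[N+:10]([CH2-:4])=[CH:6]/[C:2](C)=[O:7].FC(F)(F)[C:8]#[CH:9]>>C[N:10]1[CH2:4][C:8](C(F)(F)F)=[CH:9][C@@H:6]1[C:2](C)=[O:7]`. Which groups sit on the reacting atoms? In `[CH2-:4]/[N+:10](C)=[CH:6]\[C:2](C)=[O:7]`, C4 is a bare methylene end with the formal negative charge, N10 has the formal positive charge and a methyl group, and C6 carries the acetyl group through C2. In `[CH:9]#[C:8]C(F)(F)F`, C9 bears a hydrogen and C8 bears the trifluoromethyl group. Two bonds must form, C4-C8 and C6-C9. Your second member differs in one group: C8 now carries a methoxy group, as in `C#COC`. The change therefore sits directly on an atom that gains a bond.

What would you guess from the structures alone? The forecaster reasoned that electrons should flow mainly from the dipole into the empty orbital of the alkyne. It expected the barrier to fall as the alkyne grew poorer in electrons. The trifluoromethyl group on C8 was expected to lower that empty orbital, while the lone pairs of the methoxy group were expected to push density into the triple bond. The forecaster expected the trifluoromethyl member to have the lower barrier, and it guessed a size for the gap too.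

Before any energy, note that the level is ωB97M-V/def2-TZVP//B3LYP-D3(BJ)/def2-SVP in the gas phase and the energies are given in electronic energy, unless something else is named; a barrier is counted from the separated molecules. On the ranking of the two barriers: the blind forecast that the trifluoromethyl member would have the lower barrier holds: the barrier in electronic energy above the separated molecules at ωB97M-V/def2-TZVP//B3LYP-D3(BJ)/def2-SVP in the gas phase for the trifluoromethyl member, 0.1 kcal/mol, is lower than that for the methoxy member, 5.7 kcal/mol. The blind forecast of 3.0 kcal/mol for the gap by which the trifluoromethyl member would lie below the other, both barriers taken in electronic energy above the separated molecules at ωB97M-V/def2-TZVP//B3LYP-D3(BJ)/def2-SVP in the gas phase, came out 2.6 kcal/mol too small. Set side by side, the barrier in electronic energy above the separated molecules at ωB97M-V/def2-TZVP//B3LYP-D3(BJ)/def2-SVP in the gas phase of the trifluoromethyl member lies 5.6 kcal/mol below that of the methoxy member.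

Now you look inside each transition state. Start at C8, where the group was changed. How long is the forming bond there? C4-C8 at the transition state of the trifluoromethyl member, 2.38 Å, is longer than that bond at the transition state of the methoxy member, 2.26 Å. Ask next about the other end of the alkyne. C6-C9 at the transition state of the trifluoromethyl member, 2.53 Å, is shorter than that bond at the transition state of the methoxy member, 2.66 Å. Now read each member on its own. In the methoxy member, C6-C9 at the transition state of the methoxy member, 2.66 Å, is longer than C4-C8, 2.26 Å. In the trifluoromethyl member, C4-C8 at the transition state of the trifluoromethyl member, 2.38 Å, is shorter than C6-C9, 2.53 Å.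

Lengths are one measure, and bond orders are another. Here by bond order is meant the Wiberg bond order in the IAO basis, at B3LYP-D3(BJ)/def2-SVP. How far have the two forming bonds come, then? The mean share of their change in bond order that the two forming bonds have made at the transition state of the methoxy member, 21%, and that at the transition state of the trifluoromethyl member, 21%, are about the same. For the trifluoromethyl member, C4-C8 and C6-C9 are about equally far along at the transition state of the trifluoromethyl member. And how evenly do the two bonds change? The synchronicity at the transition state of the methoxy member, 0.77, is smaller than that at the transition state of the trifluoromethyl member, 0.92. Placed on the path as a whole, the transition state is early in both members.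

Where does the step end for each member? The reaction energy in electronic energy between the separate, relaxed molecules of the two sides at ωB97M-V/def2-TZVP//B3LYP-D3(BJ)/def2-SVP in the gas phase for the trifluoromethyl member, -78.8 kcal/mol, is higher than that for the methoxy member, -82.5 kcal/mol.

One question is left for you. Does the C6-C9 distance at the transition state go along with the barrier here?

In this pair the lower barrier in electronic energy above the separated molecules at ωB97M-V/def2-TZVP//B3LYP-D3(BJ)/def2-SVP in the gas phase goes with the shorter C6-C9 distance at the transition state.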